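The forecaster looked at `CCC[C:2]#[N+:9][S-:8].C[Se][CH:4]=[CH2:7]>>CCC[C:2]1=[N:9][S:8][C@H:4]([Se]C)[CH2:7]1` and thought of the sulfur and carbon ends of the nitrile sulfide closing onto the two alkene carbons. As drawn, from left to right, this step is a 1,3-dipolar cycloaddition of a nitrile sulfide to an alkene. Partner A is `CCC[C:2]#[N+:9][S-:8]`, which bears C2, S8 and N9, and partner B is `[CH2:7]=[CH:4][Se]C`, which bears C4 and C7. C2 carries the propyl chain and is bonded to N9, which is bonded to S8. C4 bears the methylseleno group and is joined to C7 by the double bond. The product holds a ring of five atoms. Its members are C2, N9, S8, C4 and C7. Two bonds form, C2-C7 and S8-C4, while C2-N9 drops from a triple to a double bond and C7-C4 drops to a single bond.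

The forecaster reasoned that the methylseleno group would make C7 the nucleophilic end of the alkene. It assumed that C4 would be the site best able to tolerate developing positive or radical character. It expected C2 to be the electrophilic terminus of the dipole and sulfur to be the soft, nucleophilic one. The forecaster judged the attack of C7 on C2 to be the dominant interaction. It thought the pairing of sulfur with C4 would be the weaker one. It reasoned that a large sulfur with long bonds would stretch the partial bond to C4 well beyond the bonds of carbon partners. To the forecaster, nitrile sulfides were fragile, high-energy dipoles with a small gap to electron-rich alkenes. It reasoned that the seleno donor would narrow that gap further and that the barrier above the complex would be governed by that gap. The forecaster argued that an exothermic reaction forming two strong sigma bonds from a reactive dipole would have a transition state still resembling the separated partners. It pictured long forming bonds, a nearly linear dipole and a barely pyramidalized alkene. It concluded that the transition state would be early.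

In the calculation, the path runs in one stage. The optimised saddle point has C2-C7 measuring 2.15 Å at the transition state. The forecast of 2.15 Å for C2-C7 came out exactly right, which counts as a hit. On the sulfur side, the structure has S8-C4 measuring 2.94 Å. The forecast of 2.65 Å for S8-C4 came out 0.29 Å too short. Once the ring has closed, the structure has C2-C7 measuring 1.52 Å at the product end of the path and S8-C4 measuring 1.85 Å.

For the bonding at the saddle point, by bond order is meant the Wiberg bond order in the IAO basis, by charge the IAO charge, at B3LYP-D3(BJ)/def2-SVP. The structure combines C2-C7 with a bond order of 0.33 at the transition state and S8-C4 with a bond order of 0.21. Inside the partners there remain C2-N9 with a bond order of 2.18 and C7-C4 with a bond order of 1.61. Set against the two ends of the path, C2-C7 has made 33% of its change in bond order, and S8-C4 has made 22% of its change in bond order. On average the two forming bonds stand at 27% of their change in bond order, with a synchronicity of 0.79 at the transition state. The blind forecast that the transition state would be early holds: the saddle point is early.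

For the energetics, barriers are counted from the complex of the two partners; unless something else is named they are given in electronic energy, in the gas phase, at ωB97M-V/def2-TZVP//B3LYP-D3(BJ)/def2-SVP. Between the two ends, the calculation places a reaction energy of -42.3 kcal/mol in electronic energy between the minima at the two ends of the path at ωB97M-V/def2-TZVP//B3LYP-D3(BJ)/def2-SVP in the gas phase. On the cost of reaching the saddle point, the 14.5 kcal/mol of electronic energy to distort partner A, the 5.9 kcal/mol of electronic energy to distort partner B and the electronic interaction energy of -18.0 kcal/mol between them add up to the barrier of 2.4 kcal/mol in electronic energy above the separated molecules at B3LYP-D3(BJ)/def2-SVP in the gas phase. From the other starting point, the calculation arrives at an 11.7 kcal/mol barrier in electronic energy above the complex of the two partners at B3LYP-D3(BJ)/def2-SVP in the gas phase. Keep basis-set superposition in mind: with a double-zeta basis, partners that sit close use each other's basis functions, so the complex and the saddle point both come out a few kcal/mol too low relative to the separated molecules. With a continuum medium in place, going from the gas phase to the SMD (solvation model based on density) continuum model of toluene at B3LYP-D3(BJ)/def2-SVP, in electronic energy, raises the barrier, counted from the separated molecules, by 2.6 kcal/mol. For the second solvent, going from the gas phase to the SMD (solvation model based on density) continuum model of acetonitrile at B3LYP-D3(BJ)/def2-SVP, in electronic energy, raises the barrier, counted from the separated molecules, by 3.7 kcal/mol. The climb that closes this account is a 16.3 kcal/mol barrier in electronic energy above the complex of the two partners at ωB97M-V/def2-TZVP//B3LYP-D3(BJ)/def2-SVP in the gas phase. The blind forecast of 9.0 kcal/mol for the barrier in electronic energy above the complex of the two partners at ωB97M-V/def2-TZVP//B3LYP-D3(BJ)/def2-SVP in the gas phase came out 7.3 kcal/mol too low.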